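`O=[C:2]=[CH:9]Cl.COC(OC)[CH:7]=[O:6]>>COC(OC)[C@H:7]1[C@H:9](Cl)[C:2](=O)[O:6]1`

`O=[C:2]=[CH:9]Cl.FC(F)(F)c1cccc([CH:7]=[O:6])c1>>O=[C:2]1[C@H:9](Cl)[C@@H:7](c2cccc(C(F)(F)F)c2)[O:6]1`

The pair shown is made of two reactions of a single class: from left to right as drawn, a [2+2] cycloaddition of a ketene with a carbonyl compound to a beta-lactone each time.

The dimethoxymethyl member and the 3-(trifluoromethyl)phenyl member start from the same ketene, in which C2 is doubly bonded to its oxygen and to C9, and C9 bears chlorine and one hydrogen. Beside this ketene, the left-hand side of each reaction holds a carbonyl compound whose C7 is doubly bonded to O6 and bears one hydrogen. The right-hand side of each holds a single molecule, with a four-membered ring made of C2, C9, C7 and O6. Two bonds form in both reactions: C9-C7 and C2-O6. C9-C2 drops to a single bond. C7-O6 drops to a single bond. The one group that is changed stands on C7, an atom whose bonds change, and it stands there on both sides of each reaction. In the dimethoxymethyl member, that group is joined to C7 through a carbon bearing two methoxy groups and one hydrogen. In the 3-(trifluoromethyl)phenyl member, it is joined to C7 through a carbon of a benzene ring. The trifluoromethyl group on that ring stands further off, at the position meta to the point of attachment.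

What is compared throughout is the electronic reaction energy in the gas phase; a difference of 1.0 kcal/mol or less is too close to call; above that, the lower reaction energy is the more negative or less positive one; either member's reaction energy is a difference between the separate, relaxed molecules of the two sides: right-hand side less left-hand side; the four numbers rest on the structures optimised at B3LYP-D3(BJ)/def2-SVP. At B3LYP-D3(BJ)/def2-SVP, -43.0 kcal/mol is computed as the reaction energy of the dimethoxymethyl member, -33.1 kcal/mol as that of the 3-(trifluoromethyl)phenyl member: the dimethoxymethyl member is lower in reaction energy by 9.9 kcal/mol. At B3LYP-D3(BJ)/def2-TZVP the reaction energy of the dimethoxymethyl member is -35.7 kcal/mol and that of the 3-(trifluoromethyl)phenyl member -27.8 kcal/mol; the two differ by 7.9 kcal/mol, with the dimethoxymethyl member the lower. The 3-(trifluoromethyl)phenyl member's reaction energy less the dimethoxymethyl member's equals the energy of an exchange on paper, in which the 3-(trifluoromethyl)phenyl member's reaction runs forwards and the dimethoxymethyl member's backwards. The step from B3LYP-D3(BJ)/def2-SVP to B3LYP-D3(BJ)/def2-TZVP changes the reaction energy of the dimethoxymethyl member by +7.3 kcal/mol and that of the 3-(trifluoromethyl)phenyl member by +5.3 kcal/mol; with its sign, the difference is +9.9 kcal/mol before and +7.9 kcal/mol after the change, 2.0 kcal/mol apart. Within the class (461 counted pairs from 357 reactions), by size, reaction energies shift by 6.2 kcal/mol in the median and differences change by 0.4 kcal/mol; eight in ten differences change by no more than 1.1 kcal/mol; a lower member can be named at B3LYP-D3(BJ)/def2-SVP in 393 pairs: at B3LYP-D3(BJ)/def2-TZVP the same member is lower in 382, the other in none, and the call is too close in 11; that count includes this pair. For a pair of the class that was not counted, take the difference as it stands at B3LYP-D3(BJ)/def2-SVP and use that value at B3LYP-D3(BJ)/def2-TZVP: eight pairs out of ten stay within 1.1 kcal/mol; in 382 of the 393 ranked pairs the lower member stays the same; for a single reaction energy the median shift is 6.2 kcal/mol, two times the difference's 0.4 kcal/mol or more; whether either level is right in itself, these counts do not say. In this pair the difference changes by 2.0 kcal/mol, outside the rule's 1.1 kcal/mol; and the dimethoxymethyl member keeps the lower reaction energy from B3LYP-D3(BJ)/def2-SVP to B3LYP-D3(BJ)/def2-TZVP.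

How often such an estimate holds was counted on some computed cases of the class; for further cases it may hold less often.

The reaction energies are better taken from ωB97M-V/def2-TZVP, which on the same geometries gives -42.6 kcal/mol for the dimethoxymethyl member and -34.8 kcal/mol for the 3-(trifluoromethyl)phenyl member.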